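The bonds to be made and broken are named by the atom labels of the reaction as drawn: `O=[C:8]1[CH:9]=[C:4](c2ccncc2)[C@@H:5]1F>>O=[C:8]=[CH:9]/[C:4](c1ccncc1)=[CH:5]\F`. As drawn, from left to right, this step is an electrocyclic ring opening of a cyclobutenone to a vinylketene. The reactant, `O=[C:8]1[CH:9]=[C:4](c2ccncc2)[C@@H:5]1F`, holds a four-membered ring of carbon atoms, and the ring runs from C8 through C9, C4 and C5 back to C8. C8 is the carbonyl carbon, and its oxygen is exocyclic. C9 carries one hydrogen and shares the ring double bond with C4. C4 carries a pyridine ring, attached through the carbon para to the pyridine nitrogen. C5 is the saturated ring atom: it bears one hydrogen and one fluorine, and it is the one stereocentre of the molecule, drawn with a defined configuration. The bond that breaks is C8-C5, which joins the carbonyl carbon to the fluorine-bearing carbon. No new connection appears between atoms that are apart in the reactant, so the step has one bond broken and three bonds that change in order. The pyridine ring stands outside this list of changing bonds. In the product, `O=[C:8]=[CH:9]/[C:4](=[CH:5]\F)c1ccncc1`, the four-membered ring is gone and the carbon skeleton is an open chain. C8-C9 rises to a double bond, so C8 now bears two double bonds, one to oxygen and one to C9. C4-C5 rises to a double bond, so the fluorine-bearing C5 is now an alkene carbon. C9-C4 drops to a single bond, and this bond links the two new double bonds.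

B3LYP-D3(BJ)/def2-SVP, gas phase, for energies, geometries and harmonic frequencies alike; in this class one molecule passes through the saddle point, and both barriers count from the reactant at its lowest located minimum. Zero-point energy is what a molecule's vibrations keep at absolute zero; a barrier takes in its change from starting point to saddle point. 33.8 kcal/mol in electronic energy, 31.9 kcal/mol with zero-point energy: a correction of -1.9 kcal/mol. Four in five of 606 counted reactions of the class show a correction from -1.9 kcal/mol to -1.5 kcal/mol, median -1.7 kcal/mol. What to try on a further reaction of the class: take off 1.7 kcal/mol, allow a margin of 0.2 kcal/mol; at least four cases in five stayed inside that. For this reaction the median correction gives 32.1 kcal/mol, the computed barrier 31.9 kcal/mol: a gap of 0.2 kcal/mol, inside the margin.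

How often such an estimate holds was counted on some computed cases of the class; for further cases it may hold less often.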